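A: In `CO[C:8]1=[CH:2][C:9](=O)[C@@H:6]1C[Si](C)(C)C>>CO/[C:8]([CH:2]=[C:9]=O)=[CH:6]/C[Si](C)(C)C` one bond has to break, C9-C6, and none forms as drawn. C9-C2 rises to a double bond, C8-C6 rises to a double bond, and C2-C8 drops to a single bond.

B: What does the left side hold?

A: A four-membered ring of C8, C2, C9 and C6, with the methoxy group on C8, the carbonyl oxygen on C9 and the trimethylsilylmethyl group on C6.

B: And the right side?

A: An open chain. C8 still holds the methoxy group, C6 still holds the trimethylsilylmethyl group, and C9 with its oxygen stands at the end of the chain.

A: The step drawn here, read from left to right, is an electrocyclic ring opening of a cyclobutenone to a vinylketene.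

B: Where do the geometries come from?

A: The saddle point and the minima on both sides were optimised at B3LYP-D3(BJ)/def2-SVP. Every other level here is a single point on those geometries.

B: Then two questions are open. How high is the barrier at the level of the geometries, and how far does the number differ from level to level? And what stands beside it as the reaction energy each time?

A: For the energies, what follows is electronic energy at B3LYP-D3(BJ)/def2-SVP in the gas phase wherever nothing else is named, with each barrier counted from the reactant at its lowest located minimum. The calculation gives a barrier in electronic energy above the reactant at its lowest located minimum at B3LYP-D3(BJ)/def2-SVP in the gas phase that comes to 28.7 kcal/mol. Beside it stands a reaction energy of 3.8 kcal/mol in electronic energy between the separate, relaxed molecules of the two sides at B3LYP-D3(BJ)/def2-SVP in the gas phase.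

B: What does B3LYP/6-31G(d) make of these structures?

A: This single point yields a barrier in electronic energy above the reactant at its lowest located minimum at B3LYP/6-31G(d)//B3LYP-D3(BJ)/def2-SVP in the gas phase that comes to 29.1 kcal/mol. The step carries a reaction energy of 6.5 kcal/mol in electronic energy between the separate, relaxed molecules of the two sides at B3LYP/6-31G(d)//B3LYP-D3(BJ)/def2-SVP in the gas phase. In electronic energy in the gas phase, the change from B3LYP-D3(BJ)/def2-SVP to B3LYP/6-31G(d)//B3LYP-D3(BJ)/def2-SVP moves the barrier, counted from the reactant at its lowest located minimum, by 0.4 kcal/mol, which counts as about the same.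

B: Now another basis set, B3LYP-D3(BJ)/def2-TZVP.

A: Here the step has a barrier in electronic energy above the reactant at its lowest located minimum at B3LYP-D3(BJ)/def2-TZVP//B3LYP-D3(BJ)/def2-SVP in the gas phase that comes to 26.4 kcal/mol. With it comes a reaction energy of 1.2 kcal/mol in electronic energy between the separate, relaxed molecules of the two sides at B3LYP-D3(BJ)/def2-TZVP//B3LYP-D3(BJ)/def2-SVP in the gas phase. In electronic energy in the gas phase, the change from B3LYP-D3(BJ)/def2-SVP to B3LYP-D3(BJ)/def2-TZVP//B3LYP-D3(BJ)/def2-SVP lowers the barrier, counted from the reactant at its lowest located minimum, by 2.3 kcal/mol.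

B: Next name on our list: M06-2X/6-31G(d).

A: That single point yields a barrier in electronic energy above the reactant at its lowest located minimum at M06-2X/6-31G(d)//B3LYP-D3(BJ)/def2-SVP in the gas phase that comes to 32.7 kcal/mol. The two sides stand at a reaction energy of 6.3 kcal/mol in electronic energy between the separate, relaxed molecules of the two sides at M06-2X/6-31G(d)//B3LYP-D3(BJ)/def2-SVP in the gas phase. In electronic energy in the gas phase, the change from B3LYP-D3(BJ)/def2-SVP to M06-2X/6-31G(d)//B3LYP-D3(BJ)/def2-SVP raises the barrier, counted from the reactant at its lowest located minimum, by 4.0 kcal/mol.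

B: That leaves two levels. What about ωB97X-D/def2-SVP?

A: The calculation arrives at a barrier in electronic energy above the reactant at its lowest located minimum at ωB97X-D/def2-SVP//B3LYP-D3(BJ)/def2-SVP in the gas phase that comes to 34.3 kcal/mol. Beside it stands a reaction energy of 8.8 kcal/mol in electronic energy between the separate, relaxed molecules of the two sides at ωB97X-D/def2-SVP//B3LYP-D3(BJ)/def2-SVP in the gas phase. In electronic energy in the gas phase, the change from B3LYP-D3(BJ)/def2-SVP to ωB97X-D/def2-SVP//B3LYP-D3(BJ)/def2-SVP raises the barrier, counted from the reactant at its lowest located minimum, by 5.7 kcal/mol.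

B: And ωB97X-D/def2-TZVP, the final one?

A: This single point has a barrier in electronic energy above the reactant at its lowest located minimum at ωB97X-D/def2-TZVP//B3LYP-D3(BJ)/def2-SVP in the gas phase that comes to 32.1 kcal/mol. The step carries a reaction energy of 6.4 kcal/mol in electronic energy between the separate, relaxed molecules of the two sides at ωB97X-D/def2-TZVP//B3LYP-D3(BJ)/def2-SVP in the gas phase. In electronic energy in the gas phase, the change from B3LYP-D3(BJ)/def2-SVP to ωB97X-D/def2-TZVP//B3LYP-D3(BJ)/def2-SVP raises the barrier, counted from the reactant at its lowest located minimum, by 3.5 kcal/mol.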